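Which bonds have to be made and broken to get across `C[Si](C)(C)O[CH2:8][C:6][O:2]C>>C[Si](C)(C)O/[CH:8]=[CH:6]/[O:2]C`?

As drawn, from left to right, this step is a 1,2-shift of hydrogen in a singlet carbene.

The bond made is H8-C6, and the bond broken is H8-C8. H8 leaves C8 and ends on C6, the neighbouring carbon.

What is the molecule on the left? `C[O:2][C:6][CH2:8]O[Si](C)(C)C` is the carbene. C6 is its carbene carbon, drawn with no hydrogen, and the oxygen O2 of a methoxy group stands on it. C8 is a methylene carbon holding H8 and a second hydrogen, and it carries the oxygen of a trimethylsilyloxy group.

What stands on the right? `C[O:2]/[CH:6]=[CH:8]/O[Si](C)(C)C` is an alkene. C8-C6 rises to a double bond, and C6 and C8 now carry one hydrogen each. Across that double bond the methoxy group and the trimethylsilyloxy group stand trans, as drawn.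

And the charges as drawn? Each side is one neutral molecule, with no formal charge on any atom.

The class is one in which one molecule becomes another; energies, geometries and harmonic frequencies alike come from B3LYP-D3(BJ)/def2-SVP, gas phase; the two reaction energies told here are taken between the reactant and the product, each at its lowest located minimum, as the product side's energy less the reactant side's; 298.15 K, every species an ideal gas at 1 atm. This step's reaction energy is -49.2 kcal/mol in electronic energy and -47.4 kcal/mol in free energy: a correction of +1.8 kcal/mol. The number of molecules stays the same, so translation and nearly all rotation carry over: the entropy term alone comes to +0.2 kcal/mol; zero-point energy and thermal enthalpy make up the other +1.6 kcal/mol of the correction. Over 14,077 computed steps of every class in which one molecule becomes another (up to 26 non-hydrogen atoms), the median of the corrections is 0.0 kcal/mol and four in five fall between -1.7 kcal/mol and +2.8 kcal/mol; without a class to go by, the estimate is the electronic reaction energy itself, give or take 2.8 kcal/mol. Narrowed to this class (117 counted steps) the median correction is +1.7 kcal/mol and four in five fall between +0.3 kcal/mol and +2.8 kcal/mol; this step lies inside that range. On a further step of the class the estimate of the reaction energy in free energy is its electronic reaction energy plus 1.7 kcal/mol, give or take 1.4 kcal/mol (how far that range reaches from its median); what the margin covers is the correction's spread, not the error of a reaction energy. On this step the coarser rule adds nothing: -49.2 kcal/mol against -47.4 kcal/mol computed, 1.8 kcal/mol apart, inside the coarser rule's margin of 2.8 kcal/mol. By the class's median, -49.2 kcal/mol plus 1.7 kcal/mol, the estimate for this step is -47.5 kcal/mol: a gap of 0.1 kcal/mol to the computed -47.4 kcal/mol, inside the class's margin of 1.4 kcal/mol; the nearer estimate is the class's.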